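`O=C(C1CC[C:4](=[O+:5][O-:9])CC1)C(F)(F)F`

Reading this as someone who makes molecules, I look at C4 first. It is a ring carbon of a six-membered carbocycle, flanked by two methylene groups. It carries O5 through a double bond, and O5 in turn carries O9. As drawn, O5 bears the formal positive charge and O9 the formal negative one. At the opposite ring position sits a ketone whose other side is a trifluoromethyl group.

The step as drawn is `O=C(C1CC[C:4](=[O+:5][O-:9])CC1)C(F)(F)F>>O=C(C1CC[C:4]2(CC1)[O:5][O:9]2)C(F)(F)F`.

As drawn, from left to right, this step is a closure of a carbonyl oxide to a dioxirane.

C4-O9 is the new bond, and C4-O5 drops to a single bond. The formal charges are gone from the product, which carries a three-membered ring of one carbon and two oxygens. The ketone and its trifluoromethyl group stand unchanged on both sides.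

Three things are open. How high is the climb to the saddle point? Does that figure move when I go from bare electronic energy to the quantities a chemist uses when thinking about a rate? And where does the count begin?

Here the level is ωB97M-V/def2-TZVP//B3LYP-D3(BJ)/def2-SVP in the gas phase, energies are told in electronic energy and a barrier is measured from the reactant at its lowest located minimum, save where something else is named.

In bare electronic energy, the ring closure faces a 21.6 kcal/mol barrier in electronic energy above the reactant at its lowest located minimum at ωB97M-V/def2-TZVP//B3LYP-D3(BJ)/def2-SVP in the gas phase. With the zero-point term included, the step shows a 20.8 kcal/mol barrier in electronic energy with zero-point energy above the reactant at its lowest located minimum at ωB97M-V/def2-TZVP//B3LYP-D3(BJ)/def2-SVP in the gas phase. Going on to enthalpy, the calculation has a 20.5 kcal/mol barrier in enthalpy above the reactant at its lowest located minimum at ωB97M-V/def2-TZVP//B3LYP-D3(BJ)/def2-SVP in the gas phase.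

The next quantity is the activation term that enters a rate: the cost of going from the starting material to the transition state once heat and molecular motion are both counted.

Taken as free energy in its harmonic form, the step stands at a 20.9 kcal/mol barrier in free energy (harmonic, 1 atm) above the reactant at its lowest located minimum at ωB97M-V/def2-TZVP//B3LYP-D3(BJ)/def2-SVP in the gas phase. The low modes get their own treatment next, and the closure then shows a 21.1 kcal/mol barrier in free energy (low modes after Grimme, 1 atm) above the reactant at its lowest located minimum at ωB97M-V/def2-TZVP//B3LYP-D3(BJ)/def2-SVP in the gas phase. Under the other standard state, the harmonic treatment gives a 20.9 kcal/mol barrier in free energy (harmonic, 1 M) above the reactant at its lowest located minimum at ωB97M-V/def2-TZVP//B3LYP-D3(BJ)/def2-SVP in the gas phase. The Grimme treatment under that standard state gives a 21.1 kcal/mol barrier in free energy (low modes after Grimme, 1 M) above the reactant at its lowest located minimum at ωB97M-V/def2-TZVP//B3LYP-D3(BJ)/def2-SVP in the gas phase.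

Now the starting point of the count. Each figure so far starts from the zero stated above. The path also has a minimum of its own at its reactant end, and this makes a second starting point. Counted from there, the closure faces a 20.8 kcal/mol barrier in electronic energy above the minimum at the reactant end of the path at ωB97M-V/def2-TZVP//B3LYP-D3(BJ)/def2-SVP in the gas phase.

Last comes where the step leads.

The closure has a reaction energy that comes to -18.3 kcal/mol in electronic energy between the minima at the two ends of the path at B3LYP-D3(BJ)/def2-SVP in the gas phase.

The closure also has a reaction energy that comes to -22.9 kcal/mol in electronic energy between the minima at the two ends of the path at ωB97M-V/def2-TZVP//B3LYP-D3(BJ)/def2-SVP in the gas phase.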